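Which bonds change in `C[N+:4](=[CH2:5])[CH-:10]/[C:1](C)=[C:7](/C(F)(F)F)[CH3:8]>>C[N:4]([CH3:5])/[CH:10]=[C:1](/C)[C:7](C(F)(F)F)=[CH2:8]`, and how does the barrier of this step compare between the two calculations?

H8-C8 has to break and H8-C5 has to form. As drawn, from left to right, this step is a [1,6] shift of hydrogen from a methyl group, cis to the dipole on the far carbon of the vinyl group, to the methylene end of a vinyl azomethine ylide, giving an N-methyl-1-aminodiene. In the reactant, N4 carries the formal positive charge, a methyl group, a double bond to the methylene carbon C5 and a single bond to C10. C10 carries the formal negative charge and one hydrogen, and it is joined to C1. C1 bears a methyl group and a double bond to C7. C7 bears a trifluoromethyl group and C8, the methyl carbon that holds H8. As H8 moves across, N4-C5 drops to a single bond, and C5 is a methyl carbon in the product. C1-C10 rises to a double bond, C7-C1 drops to a single bond, and C8-C7 rises to a double bond, which makes C8 a methylene end. The product carries no formal charges.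

On geometries from B3LYP-D3(BJ)/def2-SVP throughout: electronic energies in the gas phase, with barriers from the reactant at its lowest located minimum. From B3LYP-D3(BJ)/def2-SVP to ωB97M-V/def2-TZVP this step's barrier goes from 3.3 kcal/mol to 6.6 kcal/mol: by +3.3 kcal/mol. Its class, 127 steps computed alike, has a median of +2.3 kcal/mol for that change, with eight of ten from +1.2 kcal/mol to +3.3 kcal/mol: this step lies at the upper edge of that span. Take what B3LYP-D3(BJ)/def2-SVP gives for the barrier of a next step computed alike, add the class's median, and the result estimates the ωB97M-V/def2-TZVP barrier within an allowance of 1.1 kcal/mol: of the steps counted, eight of ten or more bear that out. The bare distance between this step's two barriers is 3.3 kcal/mol; with the median added the sum reads 5.6 kcal/mol and misses by 1.0 kcal/mol: within the allowance. This step is itself among the 127 steps counted.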